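`C[N:3]([NH:8]N)[CH2:2][CH:7](C)C`

What can be trusted before any energy is named? Only the connectivity. N3 carries a methyl group, the nitrogen N8 and the methylene carbon C2. C2 is bonded to C7, which bears two methyl groups and one hydrogen. N8 holds H8 and an amino group. The step as drawn is `C[N:3]([NH:8]N)[CH2:2][CH:7](C)C>>C/[N+:3](=[N:8]/N)[CH2-:2].C[CH2:7]C`.

Setting the two sides against each other settles which bonds are involved. C7-C2 breaks, N8-H8 breaks, and C7-H8 forms, so two bonds break and one forms. N3-N8 rises to a double bond. C7 leaves with its two methyl groups and with H8 as propane, `C[CH2:7]C`. What stays behind is `[CH2-:2]/[N+:3](C)=[N:8]\N`, drawn with a positive charge on N3 and a negative charge on C2. The methyl group on N3 and the amino group on N8 stay where they are, and none of their bonds stands among those that change. At the transition state the reacting atoms form a ring of five atoms: H8, N8, N3, C2 and C7.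

What might one expect from these drawings alone? The forecaster reasoned that a product with separated charges would lie high in energy and make the step strongly uphill. The forecaster concluded that the transition state should resemble that product and be late. The forecaster thought the tight ring would force the hydrogen into a bent, poorly aligned transfer. Both factors should push the barrier up. The forecaster judged that the lone pair on N3 would only moderate these demands. The forecaster expected C7-C2 to stretch first. H8 would then pass from N8 to C7 after the saddle point. That would give a path with two recognisable stages through a single barrier.

All of that is reasoning from drawings. A sceptic wants four things checked against the calculation: the height of the barrier, the place of the saddle point, the timing of the bonds and the shape of the path. Some ground has to be fixed for those checks. What follows is electronic energy at B3LYP-D3(BJ)/def2-SVP in the gas phase wherever nothing else is named, with each barrier counted from the minimum at the reactant end of the path. Bond orders are Wiberg bond orders in the IAO basis.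

Which atoms should be watched along the way? The pairs to watch are C7-H8, C7-C2 and N8-H8. In the calculation, at 1% of the stretch of the path in which the bonds change the electronic energy at B3LYP-D3(BJ)/def2-SVP in the gas phase is 31.7 kcal/mol above the minimum at the reactant end of the path, with C7-H8 at 2.21 Å (bond order 0.02), C7-C2 at 1.97 Å (0.86), N8-H8 at 1.02 Å (0.89).

How high does the climb go? The calculation finds a barrier of 69.4 kcal/mol in electronic energy above the minimum at the reactant end of the path at B3LYP-D3(BJ)/def2-SVP in the gas phase. Beside it stands a barrier of 75.9 kcal/mol in electronic energy above the minimum at the reactant end of the path at ωB97M-V/def2-TZVP//B3LYP-D3(BJ)/def2-SVP in the gas phase. The blind forecast of 62.0 kcal/mol for the barrier in electronic energy above the minimum at the reactant end of the path at B3LYP-D3(BJ)/def2-SVP in the gas phase was 7.4 kcal/mol too low.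

Where does that summit lie on the path, and what do the three pairs of atoms look like there? The transition state comes at 69% of the stretch of the path in which the bonds change. At that point, at 69% of the stretch of the path in which the bonds change the electronic energy at B3LYP-D3(BJ)/def2-SVP in the gas phase is 69.4 kcal/mol above the minimum at the reactant end of the path, with C7-H8 at 1.48 Å (bond order 0.40), C7-C2 at 2.60 Å (0.34), N8-H8 at 1.24 Å (0.52). The blind forecast that the transition state would be late does not hold: judged by how far the bond changes have come, the transition state is central.

Do the bonds change together or one after the other? A fair test needs a mark for each bond, taken on the same scale. C7-C2 is half changed at 62% of the stretch of the path in which the bonds change, N8-H8 is half changed at 71% of that stretch and C7-H8 is half changed at 71% of that stretch. The saddle point offers a second test. At the transition state, C7-C2 is further along than N8-H8. As for the sequence, the blind forecast that C7-C2 would change before N8-H8 along the path has the numbers leaning in its favour: they put C7-C2 ahead, though not by enough on every measure for a firm call. For the overall shape of the path: the forecast that the path would run in two stages does not hold: along the path the bonds change in one stage.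

What remains to be asked about the far side of the summit? The same three pairs of atoms need one more look, at the last point of the stretch. In the calculation, at 99% of the stretch of the path in which the bonds change the electronic energy at B3LYP-D3(BJ)/def2-SVP in the gas phase is 45.7 kcal/mol above the minimum at the reactant end of the path, with C7-H8 at 1.09 Å (bond order 0.88), C7-C2 at 2.77 Å (0.03), N8-H8 at 1.80 Å (0.06). There, at 99% of that stretch the path is not yet at its end: the energy there lies 29.4 kcal/mol above the minimum at the product end of the path. The whole step carries a 16.3 kcal/mol reaction energy in electronic energy between the minima at the two ends of the path at B3LYP-D3(BJ)/def2-SVP in the gas phase.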